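`C/[N:8]=[C:7](\C(F)(F)F)[N:2]=[N+:4]=[N-:6]>>C[n:8]1[c:7](C(F)(F)F)[n:2][n:4][n:6]1`

`COc1ccc(/[C:7](=[N:8]\C)[N:2]=[N+:4]=[N-:6])cc1>>COc1ccc(-[c:7]2[n:8](C)[n:6][n:4][n:2]2)cc1`

Taken from left to right as drawn, the one reaction is an azide-tetrazole ring closure and so is the other.

In the trifluoromethyl member and the 4-methoxyphenyl member alike, the left-hand side is an open chain and the right-hand side a ring. On the left, N8 carries a methyl group and is double-bonded to C7, and C7 bears the azide chain N2, N4, N6, with a formal positive charge on N4 and a formal negative charge on N6. Each right-hand side is a tetrazole, a five-membered ring of four nitrogen atoms and one carbon atom, and it bears no formal charges. The ring runs C7, N2, N4, N6, N8 and back to C7. The one new bond is N8-N6, which closes the ring by joining the end of the azide chain to the nitrogen that bears the methyl group; no bond between two atoms is gone. N8-C7 drops to a single bond, and C7-N2 gains double-bond character. The two members differ in one group, and on both sides that group stands directly on C7, an atom whose bonds change. In the trifluoromethyl member, C7 is bonded to the carbon of the trifluoromethyl group; in the 4-methoxyphenyl member, it is bonded to a carbon of the benzene ring, with the methoxy group further off, para to C7.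

Neither the kind of energy nor the level changes: each number is an electronic reaction energy at B3LYP-D3(BJ)/def2-SVP; two reaction energies within 1.0 kcal/mol of each other are too close to call; otherwise the more negative one is named as the lower; either member's reaction energy is a difference between the reactant and the product, each at its lowest located minimum: right-hand side less left-hand side; structures are not part of the comparison: reactants and products are the gas-phase ones in both media.

The trifluoromethyl member has a reaction energy of -15.4 kcal/mol in the gas phase, the 4-methoxyphenyl member one of -18.3 kcal/mol; the difference comes to 2.9 kcal/mol, and the lower value belongs to the 4-methoxyphenyl member.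

The reaction energies in a conductor-like polarizable continuum model of acetonitrile are -20.7 kcal/mol (the trifluoromethyl member) and -24.5 kcal/mol (the 4-methoxyphenyl member); the two differ by 3.8 kcal/mol, with the 4-methoxyphenyl member the lower.

The difference, the 4-methoxyphenyl member's reaction energy less the trifluoromethyl member's, is itself a reaction energy: that of a formal exchange, the 4-methoxyphenyl member's reaction run forwards and the trifluoromethyl member's run backwards.

Putting the conductor-like model of acetonitrile in place of the gas phase shifts the trifluoromethyl member's reaction energy by -5.3 kcal/mol and the 4-methoxyphenyl member's by -6.2 kcal/mol: the difference goes from -2.9 kcal/mol to -3.8 kcal/mol, a change of 0.9 kcal/mol.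

In this class, where 217 pairs of 176 reactions are counted, signs aside, the median is 5.8 kcal/mol for a reaction energy's shift and 0.4 kcal/mol for a difference's change, and 0.7 kcal/mol bounds the change in eight pairs out of ten; ranking is possible in the gas phase for 57 pairs: in the conductor-like model of acetonitrile the ranking comes out the same in 43, opposite in none, too close to call in 14; this pair is part of that count.

In the case of one more pair from this class, estimate the difference in the conductor-like model of acetonitrile by the one in the gas phase; eight times out of ten the two lie within 0.7 kcal/mol; the ranking is kept in 43 of 57 ranked pairs; the 0.4 kcal/mol of a difference compares with 5.8 kcal/mol for a reaction energy on its own: at least double; agreement between the two settings is counted; the accuracy of the continuum model is a separate matter.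

Held against that rule, this pair's difference changes by 0.9 kcal/mol, outside the rule's 0.7 kcal/mol; and the 4-methoxyphenyl member keeps the lower reaction energy from the gas phase to the conductor-like model of acetonitrile.

How often such an estimate holds was counted on some computed cases of the class; for further cases it may hold less often.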